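`C[C@:6]1(c2ccccc2F)[CH2:7][C:9](=O)[O:3]1`

C6 carries a methyl group and an aryl ring, a phenyl with fluorine on the ortho carbon, and its remaining two bonds go to O3 and to the methylene carbon C7: `C[C@:6]1(c2ccccc2F)[CH2:7][C:9](=O)[O:3]1>>C[C:6](c1ccccc1F)=[O:3].O=[C:9]=[CH2:7]`.

As drawn, from left to right, this step is a [2+2] cycloreversion of a beta-lactone to a ketene and a carbonyl compound.

The lactone in the reactant, `C[C@:6]1(c2ccccc2F)[CH2:7][C:9](=O)[O:3]1`, is a four-membered ring, and the benzene ring hangs on it as a substituent. Going round the lactone, the atoms are C6, C7, C9 and O3. C9 is the carbonyl carbon: it bears an exocyclic oxygen and is bonded to O3 as an ester carbon. O3 is the ring oxygen, tied to C6 on one side and to C9 on the other. C7 stands between C6 and C9 and carries two hydrogens and no other group, so the whole substitution of the ring lies on C6. That carbon bears four different groups and is the one stereocentre of the reactant. The fluorine is on the ring carbon next to the one bonded to C6, and neither it nor the methyl group takes part in the bond changes.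

Two ring bonds break, C7-C6 and O3-C9, and these two share no atom. The other two ring bonds remain: C7-C9 rises to a double bond, and C6-O3 rises to a double bond. No hydrogen shifts, and one molecule becomes two. One product, `C[C:6](=[O:3])c1ccccc1F`, is a ketone in which C6 now bears a double bond to O3 beside its methyl group and aryl ring. The other, `[CH2:7]=[C:9]=O`, has C9 doubly bonded to both C7 and its oxygen, with C7 as a methylene end.

Counted from the reactant at its lowest located minimum: electronic energies, gas phase, geometries from B3LYP-D3(BJ)/def2-SVP throughout.

48.7 kcal/mol at B3LYP-D3(BJ)/def2-SVP, 55.5 kcal/mol at ωB97M-V/def2-TZVP: this step's barrier moves by +6.8 kcal/mol between the two.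

The class's own record, 161 steps computed alike: a median move of +5.4 kcal/mol, eight of ten from +3.5 kcal/mol to +7.9 kcal/mol: this step lies inside that span.

Add the class's median to a barrier at B3LYP-D3(BJ)/def2-SVP: in eight of ten or more of these steps the sum lay within 2.5 kcal/mol of the barrier at ωB97M-V/def2-TZVP; on a next step of the class allow for as much.

Held against this step: the sum, 54.1 kcal/mol, lies 1.4 kcal/mol from the barrier at ωB97M-V/def2-TZVP, 55.5 kcal/mol: inside the allowance.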